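The ring of `COC(=O)[c:9]1[n:6][n:7][n:4](C(F)(F)F)[n:5]1` carries two groups: a methyl ester group on C9 and a trifluoromethyl group on N4. It is a five-membered ring of one carbon and four nitrogens, joined in the order C9, N6, N7, N4, N5 and back to C9. The reaction as drawn is `COC(=O)[c:9]1[n:6][n:7][n:4](C(F)(F)F)[n:5]1>>COC(=O)[C:9]#[N+:5][N-:4]C(F)(F)F.[N:6]#[N:7]`. As drawn, from left to right, this step is a loss of dinitrogen from a 2-substituted tetrazole to a nitrile imine.

Two ring bonds break: C9-N6 on one side of the ring and N4-N7 on the other. These two breaks cut N6 and N7 out of the ring as the dinitrogen molecule `[N:6]#[N:7]`, in which N7-N6 is drawn as a triple bond. The three other ring atoms make up the open chain of `COC(=O)[C:9]#[N+:5][N-:4]C(F)(F)F`. In that chain, C9 and N5 are joined by a triple bond, and N5 and N4 by a single bond. N5 carries a formal positive charge and N4 a formal negative charge. The neighbours of C9 in the chain are the ester carbon and N5, and those of N4 are N5 and the trifluoromethyl carbon.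

Every barrier here is an electronic energy at B3LYP-D3(BJ)/def2-SVP; a barrier is counted from the reactant at its lowest located minimum; every structure stays as optimised in the gas phase; a solvent model changes the energy alone. In a conductor-like polarizable continuum model of acetonitrile this step's barrier is 30.5 kcal/mol; in the SMD (solvation model based on density) continuum model of acetonitrile it is 31.4 kcal/mol; that makes a shift of +0.9 kcal/mol. Looking at all 274 counted steps of this class, eight of ten shifts lie from +0.7 kcal/mol to +1.3 kcal/mol, around a median of +1.1 kcal/mol; this step is one of the counted; it lies within that span. When a further step of the class is taken up, the class's rule gives that step's barrier in the SMD model of acetonitrile as the one in the conductor-like model of acetonitrile plus 1.1 kcal/mol, in most cases within 0.4 kcal/mol, the farthest that the span runs from its median; the margin speaks of the shift alone and leaves open whether either model is right. For the step at hand, 30.5 kcal/mol plus 1.1 kcal/mol gives 31.6 kcal/mol; the barrier computed in the SMD model of acetonitrile is 31.4 kcal/mol; the two lie 0.2 kcal/mol apart, inside the margin; had nothing been added, 0.9 kcal/mol would lie between the two.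

How often such an estimate holds was counted on some computed cases of the class; for further cases it may hold less often.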